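The drawing `COC(=O)[C@]1(NC(C)=O)C[C@H:1]2[C:7](=O)[O:8][C@@H:4]1[CH:9]=[CH:2]2>>O=[C:7]=[O:8].COC(=O)[C@]1(NC(C)=O)C[CH:1]=[CH:2][CH:9]=[CH:4]1` places a methyl ester and an acetamido group on one quaternary ring carbon, and that carbon is bonded directly to C4. As drawn, from left to right, this step is a retro-Diels-Alder loss of carbon dioxide from the bicyclic adduct of a 2-pyrone and an alkene.

C4 is one bridgehead of the bicycle. It bears one hydrogen, the lactone oxygen O8, the alkene carbon C9 and the quaternary carbon with its two substituents. The other bridgehead, C1, bears one hydrogen, the lactone carbonyl carbon C7, the alkene carbon C2 and a methylene group, and that methylene group links C1 to the quaternary carbon. Three bridges of two atoms each join the bridgeheads: C7 and O8 in the lactone, C9 and C2 in the alkene, and the methylene group with the quaternary carbon. Each of the three rings of the bicycle has six members. C7 carries a carbonyl oxygen besides O8. The ester and acetamido groups stand on the quaternary carbon, next to C4, and their own bonds stay as drawn.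

Two bonds break: C1-C7 and C4-O8, the links of the lactone bridge to the bridgeheads. O8-C7 rises to a double bond, and C7 ends up in carbon dioxide with two carbon-oxygen double bonds. C2-C9 drops to a single bond, while C1-C2 and C9-C4 each rise to a double bond. New in the organic product is the conjugated diene running from C1 through C2 and C9 to C4, in a six-membered carbocycle, with C1 and C4 now alkene carbons bearing one hydrogen each.

Counted from the reactant at its lowest located minimum; in this class one molecule passes through the saddle point; all at B3LYP-D3(BJ)/def2-SVP in the gas phase, the geometries and harmonic frequencies too. The energy that vibrations keep at absolute zero, the zero-point energy, differs between starting point and saddle point: that difference is added. This reaction's barrier: 29.9 kcal/mol in electronic energy, 27.6 kcal/mol with zero-point energy; the correction is -2.3 kcal/mol. In the 59 reactions counted for this class the median correction is -2.7 kcal/mol, four in five from -2.8 kcal/mol to -2.5 kcal/mol. For a further reaction of the class: its electronic barrier less 2.7 kcal/mol, margin 0.2 kcal/mol: enough in at least four of five counted reactions. 29.9 kcal/mol less 2.7 kcal/mol leaves 27.2 kcal/mol; computed: 27.6 kcal/mol; the gap, 0.4 kcal/mol, lies outside the margin. With the geometries unchanged, a better level, ωB97M-V/def2-TZVP, gives this step an electronic barrier of 37.8 kcal/mol.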